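Start with what you can read off the drawing: `Fc1c(F)c(F)c([C:10]([CH:6]=[C:5]=[O:3])=[O:1])c(F)c1F.[CH2:2]=[O:4]>>Fc1c(F)c(F)c([C:10]2=[CH:6][C:5](=[O:3])[O:4][CH2:2][O:1]2)c(F)c1F`. What sits on C10? A pentafluorophenyl ring, a double bond to the ketone oxygen O1, and C6 as its third neighbour. And next door? C6 carries one hydrogen and is double-bonded to C5, and C5 carries O3, so C6, C5 and O3 make up a ketene group. The partner is formaldehyde, `[CH2:2]=[O:4]`, with two hydrogens on C2 and O4 as its oxygen.

Now read along the atoms O1, C10, C6 and C5. That is a chain of four atoms with a double bond at each end and a single bond in the middle. Set the two atoms of formaldehyde across the ends of that chain and a ring closes. Which end of formaldehyde goes where? The product, `[O:3]=[C:5]1[CH:6]=[C:10](c2c(F)c(F)c(F)c(F)c2F)[O:1][CH2:2][O:4]1`, tells you: O4 sits on C5, and C2 sits on O1. Count the ring as drawn: C10, C6, C5, O4, C2, O1, six atoms. So two bonds form, O1-C2 and C5-O4, and no bond breaks. No hydrogen moves either.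

What becomes of the double bonds? C10-C6 rises to a double bond. O1-C10 drops to a single bond, C6-C5 drops to a single bond, and C2-O4 drops to a single bond. Now look at the new neighbours. C2 stands between the two ring oxygens, O1 and O4. C5 carries O3 and O4, so it belongs to an ester group inside the ring. C10 keeps the pentafluorophenyl ring, and the five fluorines stay on that ring untouched.

Each number in a solvent rests on single points at the gas-phase geometries, in electronic energy at B3LYP-D3(BJ)/def2-SVP, and is set against the gas phase; the barrier is counted from the complex of the two partners; up to 0.5 kcal/mol counts as about the same. The calculation gives a barrier of 5.1 kcal/mol in the gas phase for this ring closure. Acetonitrile raises the barrier by 0.7 kcal/mol in the conductor-like model and raises it by 0.3 kcal/mol in SMD: the second counts as about the same as in the gas phase. Toluene raises the barrier by 0.4 kcal/mol in the conductor-like model and raises it by 0.2 kcal/mol in SMD: both count as about the same as in the gas phase. Between the two solvents in the conductor-like model the barrier differs by 0.3 kcal/mol, which counts as about the same. Charges are IAO charges. The labelled atoms are the ketone oxygen O1 and its carbon C10, the ketene atoms C6, C5 and O3, and the formaldehyde atoms C2 and O4; at them O1-C2 and C5-O4 form, C10-C6 rises to a double bond, and O1-C10, C6-C5 and C2-O4 drop to single bonds. The labelled atoms bear about as much charge, whatever its sign, at the transition state as at the reactant end of the path. In every 100 steps computed alike whose labelled atoms bear about as much charge, signs aside, at the transition state, acetonitrile in the conductor-like model lowers the barrier in 48, raises it in 17 and leaves it about the same in 35: this step belongs to the 17 with the higher barrier; in SMD acetonitrile leaves this step's barrier about the same.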